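Which bonds change in this step, and how high is its barrier?

The ring in which the bonds change, four reacting atoms at the saddle point, belongs to this step: `C/C=[C:8](\[O:2]C)[CH:9]=[CH2:6]>>CC=[C:8]=[CH:9][CH2:6][O:2]C`. A carbon-oxygen bond forms, a carbon-oxygen bond breaks, a carbon-carbon single bond becomes a double bond and a carbon-carbon double bond becomes a single bond: this step and the other members of its class, steps that start from one molecule, taken from two public data sets and computed anew, share this pattern of bonds. The class takes in which changing bonds share an atom and leaves out all else in a structure; in size the members go up to 10 non-hydrogen atoms.

The reactant is a methyl ether built on a chain of five carbons, and its two double bonds are joined through the single bond C9-C8. C6 is the methylene end of the chain: it carries two hydrogens and is double-bonded to C9, which carries one hydrogen. C8 carries no hydrogen. It holds the oxygen O2 of the methoxy group and is double-bonded to its other carbon neighbour, which bears one hydrogen and the methyl group that ends the chain. In the reactant, C6 lies two bonds away from C8, and O2 is bonded to neither C6 nor C9. In this step, O2-C8 breaks and C6-O2 forms. C6-C9 drops to a single bond, and C9-C8 rises to a double bond. New in the product is a carbon with two double bonds and no other substituent, C8, next to C9, which keeps its hydrogen, while C6 now bears the methoxy group on a methylene carbon.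

Measured from the minimum at the reactant end of the path, the two barriers share one level, B3LYP-D3(BJ)/def2-SVP in the gas phase, which also gave geometries and harmonic frequencies; in this class one molecule passes through the saddle point. A barrier with zero-point energy is the electronic barrier plus the change in the energy that vibrations retain at absolute zero. With zero-point energy the barrier of this step reads 77.8 kcal/mol, in electronic energy 80.6 kcal/mol: they differ by the correction, -2.8 kcal/mol. 284 steps counted for the class: a median correction of -2.5 kcal/mol, four in five between -3.2 kcal/mol and -1.6 kcal/mol; this step's correction lies inside that range. A margin of 0.9 kcal/mol around the electronic barrier less 2.5 kcal/mol took in at least four in five of these steps: keep it for a further step. Checked on this step itself: 78.1 kcal/mol from the rule, 77.8 kcal/mol from the calculation, a distance of 0.3 kcal/mol, inside the margin.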